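`FC(F)(F)c1ccc(-[c:8]2[n:4][n:2][cH:5][n:3][n:1]2)cc1.CO[C:10]#[CH:6]>>CO[C:10]1=[CH:6][C@@H:5]2[N:2]=[N:4][C@@:8]1(c1ccc(C(F)(F)F)cc1)[N:1]=[N:3]2`

`FC(F)(F)c1ccc(-[c:8]2[n:4][n:2][cH:5][n:3][n:1]2)cc1.C[C:10]#[CH:6]>>C[C:10]1=[CH:6][C@@H:5]2[N:2]=[N:4][C@@:8]1(c1ccc(C(F)(F)F)cc1)[N:1]=[N:3]2`

The two reactions drawn here belong to one class: read from left to right, each is a Diels-Alder reaction of an azine with an alkyne.

The single change between the two structures is the group on C10 of the alkyne: an oxygen-linked methoxy group in the methoxy member, a methyl group in the methyl member. This group stands directly on C10, a reacting atom that forms a new bond to C8. The other alkyne carbon, C6, carries a hydrogen atom in both members. The azine is the same molecule in both reactions: a six-membered ring of four nitrogen atoms and two carbon atoms. Its ring atoms run C8, N4, N2, C5, N3, N1 and back to C8. C5 carries a hydrogen atom, and C8 carries a phenyl ring with a trifluoromethyl group opposite its point of attachment. That distant group is identical in the two members. In each reaction two bonds form, C8-C10 and C5-C6, and no bond is drawn as breaking. The azine thus reacts across its two carbon atoms. C10-C6 is a triple bond in the alkyne and a double bond in the product. C8-N1, C8-N4, N2-C5 and N3-C5 each drop to a single bond, while N1-N3 and N4-N2 each rise to a double bond. Each product is bicyclic: C5 and C8 are the bridgeheads, joined by three two-atom bridges, namely N2-N4, N1-N3 and C6-C10, each drawn as a double bond. The products differ only in the group on C10.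

Both kinds of energy rest on the geometries computed at B3LYP-D3(BJ)/def2-SVP, and the harmonic frequencies are computed there too; the zero of both barriers is the separated molecules; at 1.0 kcal/mol or less a gap counts as too close to call; all barriers here come from one level, B3LYP-D3(BJ)/def2-SVP, in the gas phase; zero-point-corrected means that the zero-point energy of the harmonic vibrations is added to the electronic energy.

In electronic energy one finds a barrier of 9.8 kcal/mol for the methoxy member and of 12.7 kcal/mol for the methyl member; the gap is 2.9 kcal/mol, and the lower barrier is the methoxy member's.

In the zero-point-corrected energy the barrier is 10.7 kcal/mol for the methoxy member and 13.8 kcal/mol for the methyl member; the gap is 3.1 kcal/mol, and the lower barrier is the methoxy member's.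

The change from electronic energy to the zero-point-corrected energy moves the methoxy member's barrier by +0.9 kcal/mol and the methyl member's by +1.1 kcal/mol; the methyl member's barrier less the methoxy member's makes a gap of +2.9 kcal/mol before the change and of +3.1 kcal/mol after, a move of 0.2 kcal/mol.

Across 100 counted pairs of 84 reactions in this class, a single barrier moves by a median of 1.2 kcal/mol, the gap of a pair by a median of 0.2 kcal/mol, signs left aside; eight of ten gaps stay within 0.3 kcal/mol; the order that is called in electronic energy, in 46 pairs, stands in the zero-point-corrected energy in 46, is turned round in none and is too close to call in none; this pair is one of those counted.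

Should a further pair of this class come up, the estimate of the gap in the zero-point-corrected energy is the gap in electronic energy, to within 0.3 kcal/mol in eight cases of ten; a barrier by itself moves by 1.2 kcal/mol in the median, at least twice as far as a gap (0.2 kcal/mol); the 0.3 kcal/mol comes from the spread of the gaps' moves and says nothing of the error of the harmonic treatment.

This pair's gap moves by 0.2 kcal/mol, within the allowance of 0.3 kcal/mol; the methoxy member has the lower barrier in electronic energy and in the zero-point-corrected energy alike: the order holds.

How often such an estimate holds was counted on some computed cases of the class; for further cases it may hold less often.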